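I start with what the forecaster could see. It had the two drawn molecules, the product, the list of bonds that change, and the question. It had no energy, no length and no bond order from any calculation.

Let me set the molecules out for myself. To name them: partner A is `[CH2-:6][N+:7]#[C:2]c1ccc(OC)cc1`, which bears C2, C6 and N7, and partner B is `[CH2:1]=[CH:8]C(F)(F)F`, which bears C1 and C8. In partner A a methylene end, C6, carries the formal negative charge. N7 next to it carries the formal positive charge. C2 is triply bonded to N7 as drawn and holds the ring with the methoxy group. In partner B the trifluoromethyl group stands on C8. C1 is the plain methylene end of the alkene. The product is `COc1ccc([C:2]2=[N:7][CH2:6][CH2:1][C@H:8]2C(F)(F)F)cc1`, with a five-membered ring. C2-C8 forms. C6-C1 forms. That closes the ring.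

Now the forecast, step by step. The forecaster reasoned that the methoxy-bearing ring pushes electron density into partner A. It expected partner A to be the nucleophile and partner B the electrophile. The forecaster thought the trifluoromethyl group would pull density away from the alkene, so that C1 should be the more electrophilic carbon. From that polarity it expected C6-C1 to be clearly the shorter of the two forming bonds at the transition state. C2-C8 should be the longer one, the forecaster argued, since C8 carries the trifluoromethyl group and should be the less electrophilic end. On the barrier, the forecaster judged partner A to be a very reactive species. It expected a strongly exothermic ring closure. Counted from the complex of the two partners, the free-energy cost should then be small in the forecaster's view. Long forming bonds and a large release of energy should put the transition state early, the forecaster concluded.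

That is the whole of the reasoning. I move on to the calculation and take geometry to begin with.

I look at the bond to the substituted carbon. The optimised saddle point has C2-C8 measuring 2.52 Å at the transition state. On this distance, the forecast of 2.60 Å for C2-C8 was 0.08 Å too long, which counts as a hit.

Then the bond from the methylene end. The same structure shows C6-C1 measuring 2.44 Å. The forecast of 2.20 Å for C6-C1 was 0.24 Å too short.

I set the two side by side: C6-C1 at the transition state, 2.44 Å, is shorter than C2-C8, 2.52 Å. The saddle point carries a single imaginary frequency of 256i cm-1. I ask which stretch moves in that mode, and of the stretching of the two forming bonds in the imaginary mode, C6-C1 makes up 80%.

Next question: how much bonding is there already? One convention is needed here: the bond orders are of Wiberg's kind, in the IAO basis and the charges are IAO charges, at B3LYP-D3(BJ)/def2-SVP. With that settled, the bond order of C2-C8 at the transition state, 0.20, and that of C6-C1, 0.25, are about the same. Measured against the product, the two forming bonds have made 20% of their change in bond order on average at the transition state. The alkene bond itself keeps a bond order of 1.68 for C8-C1. Charge has moved as well: partner A has given up 0.16 e of charge at the transition state. Where the saddle point lies on the path: the blind forecast that the transition state would be early holds: this is an early transition state.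

Now energies. I fix the convention before any value: unless something else is named, an energy here is a free energy (low modes after Grimme, 1 atm) at ωB97M-V/def2-TZVP on geometries from B3LYP-D3(BJ)/def2-SVP in the gas phase, and a barrier is counted from the complex of the two partners.

What does it cost to bend the two partners into shape? In the calculation, the electronic distortion energy of partner A at B3LYP-D3(BJ)/def2-SVP in the gas phase, 8.8 kcal/mol, is larger than that of partner B, 5.0 kcal/mol. Against that cost stands an electronic interaction energy of -16.6 kcal/mol between the two distorted partners at the transition state at B3LYP-D3(BJ)/def2-SVP in the gas phase.

Where does the path end? The ring closure comes with a -68.3 kcal/mol reaction energy in free energy (low modes after Grimme, 1 atm) between the minima at the two ends of the path at ωB97M-V/def2-TZVP//B3LYP-D3(BJ)/def2-SVP in the gas phase.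

Only the climb is left. From the complex to the saddle point I find a 5.9 kcal/mol barrier in free energy (low modes after Grimme, 1 atm) above the complex of the two partners at ωB97M-V/def2-TZVP//B3LYP-D3(BJ)/def2-SVP in the gas phase. For this height, the blind forecast of 10.0 kcal/mol for the barrier in free energy (low modes after Grimme, 1 atm) above the complex of the two partners at ωB97M-V/def2-TZVP//B3LYP-D3(BJ)/def2-SVP in the gas phase was 4.1 kcal/mol too high.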